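`[Rh+2:6]<-1<-2<-3<-4([O:1]C(=[O:4])C(C)(C)C)(<-[cH-]5[cH]1[cH]4[cH]2[cH]35)<-[n:2]1c(-c2[cH:7]cc(OC)cc2)cccc1[NH:3]C(=O)c1ccc(F)cc1>>[Rh+2:6]<-1<-2<-3<-45(<-[cH]6[cH-]1[cH]2[cH]4[cH]63)(<-[n:2]1c(cccc1[NH:3]C(c1ccc(cc1)F)=O)-c1ccc(OC)c[c:7]51)<-[O:1]=C([OH:4])C(C)(C)C`
The walk starts at the fluorine on the far benzene ring, which lies opposite the amide carbonyl carbon attached to that ring. From the carbonyl the path runs through the amide nitrogen, which carries H3, and onto a pyridine ring. The pyridine nitrogen N2 sits next to the ring carbon bearing the amide nitrogen, and it lends electrons to Rh6. On the other side of N2, the neighbouring ring carbon carries a second benzene ring. That ring has a methoxy group opposite its link to pyridine, and C7, next to the link, carries H7. From N2 the path arrives at the metal. In the starting complex Rh6 holds cyclopentadienyl and pivalate. O1 is the oxygen attached to Rh6, and O4 is the doubly bonded oxygen on the same carbon, which also bears a tert-butyl group. The drawing shows a metalation of an aromatic carbon by rhodium, with the proton passed to a bound carboxylate. By the drawing, Rh6-C7 and H7-O4 form, and C7-H7 breaks. In the end structure O1 is doubly bonded to its carbon and lends electrons to Rh6, and O4 is singly bonded to that carbon, while the pyridine and benzene rings close a metallacycle through N2 and C7. The origin of both geometries and energies is OrbMol v2, which is a neural network potential. The system is a cation with one charge, treated without a counterion.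

The drawing leaves the geometry open. Where does C7 stand relative to Rh6 at the start? How far has H7 travelled at the saddle, and does it run straight from C7 to O4? Does H3 stay beside O1? At the start C7 is within reach of Rh6, a contact that is not drawn. Rh6-C7 is 2.48 Å in the reactant form, 2.19 Å at the saddle point and 2.02 Å in the product form. C7-H7 moves from 1.08 Å in the reactant form to 1.29 Å at the transition state, and H7-O4 moves from 1.39 Å in the transition structure to 0.98 Å in the product form. At the transition state the angle C7-H7-O4 comes to 164°. The angle O1-Rh6-C7 is 103° at the saddle point, and at the transition state the angle N2-Rh6-C7 is 78°, in the product form 79°. Rh6-O1 is 2.04 Å in the reactant form, 2.09 Å in the transition structure and 2.14 Å in the product form. The distance H3···O1 comes to 2.0 Å at the transition state, against 2.0 Å in the reactant form and 2.4 Å in the product form.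

What does this passage cost in energy, and where does it end? OrbMol v2 imitates ωB97M-V/def2-TZVPD; a small network trained at that level on like steps corrected the electronic energies. Electronic energies hold no zero-point energy, and a hydrogen moves in this step. Energies are gas-phase electronic energy, measured from the starting minimum. The step passes through a saddle point 8.2 kcal/mol above the start. A single starting conformer stands behind the barrier. The barrier is counted from the form with one free carboxylate arm, not from the chelate. Counted from the start, the final form is 10.6 kcal/mol lower, which leaves a return barrier of 18.8 kcal/mol.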